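As drawn, `C1CCN(/[C:5](=[CH:6]/[CH:1]=[CH2:8])[CH:7]=[CH2:2])C1` is a chain of six carbon atoms holding three double bonds, and the pyrrolidine nitrogen sits on C5, an inner carbon of that chain. C5 also carries the vinyl group made of C7 and C2. On its other side stands C6, which is joined to C1 and through it to the methylene end C8. The two ends, C2 and C8, bear only hydrogen atoms. In the product `C1CCN([C:5]2=[CH:7][CH2:2][CH2:8][CH:1]=[CH:6]2)C1` the C8-C2 bond forms, so a six-membered carbon ring closes. C1-C6 and C5-C7 each rise to a double bond. C8-C1, C6-C5 and C7-C2 each drop to a single bond. The nitrogen keeps its place on C5 throughout.

From the structures, the forecaster reasoned that the amino group on C5 would polarise the triene and so bring the barrier somewhat below that of the unsubstituted hydrocarbon. It reasoned that a substituent on an inner carbon should not get in the way of the approaching ends. The forecaster thought that the central double bond already places both arms on one side, so that only rotations about two single bonds would have to be paid for. For the reaction energy, the forecaster expected a release from the exchange of a pi bond for a sigma bond, and it expected a less extended enamine conjugation in the ring to offset a part of that gain.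

A convention is needed before any value is quoted: unless something else is named, an energy here is an electronic energy at ωB97M-V/def2-TZVP on geometries from B3LYP-D3(BJ)/def2-SVP in the gas phase, and a barrier is counted from the reactant at its lowest located minimum. For this ring closure the calculation finds a barrier of 28.6 kcal/mol in electronic energy above the reactant at its lowest located minimum at ωB97M-V/def2-TZVP//B3LYP-D3(BJ)/def2-SVP in the gas phase. On the height of the saddle point, the blind forecast of 27.0 kcal/mol for the barrier in electronic energy above the reactant at its lowest located minimum at ωB97M-V/def2-TZVP//B3LYP-D3(BJ)/def2-SVP in the gas phase came out 1.6 kcal/mol too low, which counts as a hit. The balance between the two sides is another matter: the blind forecast of -15.0 kcal/mol for the reaction energy in electronic energy between the separate, relaxed molecules of the two sides at ωB97M-V/def2-TZVP//B3LYP-D3(BJ)/def2-SVP in the gas phase came out 5.1 kcal/mol too high.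

The same saddle point can then be quoted in other kinds of energy. As a start, going from electronic energy to electronic energy with zero-point energy at B3LYP-D3(BJ)/def2-SVP in the gas phase moves the barrier, counted from the reactant at its lowest located minimum, by 0.2 kcal/mol, which counts as about the same. The enthalpy of activation is the difference in enthalpy between the transition state and the reactant, that is, the electronic energy difference with zero-point and thermal terms added. For that kind, going from electronic energy to enthalpy at B3LYP-D3(BJ)/def2-SVP in the gas phase moves the barrier, counted from the reactant at its lowest located minimum, by 0.9 kcal/mol, which counts as about the same. With the entropy term included, the result is a barrier of 29.3 kcal/mol in free energy (harmonic, 1 atm) above the reactant at its lowest located minimum at ωB97M-V/def2-TZVP//B3LYP-D3(BJ)/def2-SVP in the gas phase. Treating the low modes differently yields a barrier of 29.2 kcal/mol in free energy (low modes after Grimme, 1 atm) above the reactant at its lowest located minimum at ωB97M-V/def2-TZVP//B3LYP-D3(BJ)/def2-SVP in the gas phase. A change of the standard state leaves a barrier of 29.2 kcal/mol in free energy (low modes after Grimme, 1 M) above the reactant at its lowest located minimum at ωB97M-V/def2-TZVP//B3LYP-D3(BJ)/def2-SVP in the gas phase.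

There remains the starting point of the count. Followed back from the saddle point, the path ends in a minimum of its own, and from there the computed climb is a barrier of 23.5 kcal/mol in electronic energy above the minimum at the reactant end of the path at ωB97M-V/def2-TZVP//B3LYP-D3(BJ)/def2-SVP in the gas phase.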